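`C[C:8]#[N+:1][CH2-:9].COC(=O)O[CH:7]=[CH2:2]>>COC(=O)O[C@@H:7]1[C:8](C)=[N:1][CH2:9][CH2:2]1`

`C[C:8]#[N+:1][CH2-:9].N#CC[CH:7]=[CH2:2]>>C[C:8]1=[N:1][CH2:9][CH2:2][C@@H:7]1CC#N`

The two reactions drawn here belong to one class: read from left to right, each is a 1,3-dipolar cycloaddition of a nitrile ylide to an alkene.

The single change between the two structures lies on C7 of the alkene: the methoxycarbonyloxy member carries a methoxycarbonyloxy group there, bound through an oxygen atom, and the cyanomethyl member carries a cyanomethyl group, bound through its methylene carbon. The alkene of the methoxycarbonyloxy member is methyl vinyl carbonate, and that of the cyanomethyl member is allyl cyanide. In both, C7 is double-bonded to C2, a terminal methylene carbon. The other partner is the same molecule in both members: a nitrile ylide in which C8 bears a methyl group and a triple bond to N1. N1 has a formal positive charge and is bound to C9, a methylene carbon with a formal negative charge. Two bonds form, C8-C7 and C9-C2, and none of the drawn bonds breaks. C7-C2 drops to a single bond, and the triple bond between C8 and N1 appears as a double bond in the products. The changed group therefore stands on an atom that gains a bond. Each product is a five-membered cyclic imine with one nitrogen atom in the ring. In each, C7 is the ring carbon next to C8, which keeps its methyl group.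

The kind of energy and the medium stay the same throughout: electronic energy, in the gas phase; no structure is optimised anew for either level: the geometries are those of B3LYP-D3(BJ)/def2-SVP; the zero of both barriers is the separated molecules; gaps of 1.0 kcal/mol or less are left uncalled. The barriers at M06-2X/def2-TZVP are 4.8 kcal/mol for the methoxycarbonyloxy member and 3.1 kcal/mol for the cyanomethyl member, a gap of 1.7 kcal/mol with the cyanomethyl member as the lower. For the methoxycarbonyloxy member the barrier at ωB97M-V/def2-TZVP is 4.9 kcal/mol, for the cyanomethyl member it is 3.2 kcal/mol; between the two lies a gap of 1.7 kcal/mol, the cyanomethyl member being the lower. Set against M06-2X/def2-TZVP, ωB97M-V/def2-TZVP moves the methoxycarbonyloxy member's barrier by +0.1 kcal/mol and the cyanomethyl member's by +0.1 kcal/mol; the gap, the cyanomethyl member's barrier less the methoxycarbonyloxy member's, stays at -1.7 kcal/mol: unchanged to the tenth. Among 177 counted pairs that 187 reactions of the class form, a barrier's move has a median size of 0.2 kcal/mol, a gap's move one of 0.2 kcal/mol, and eight of ten gaps move by no more than 0.4 kcal/mol; taken over the 133 pairs whose gap is called at M06-2X/def2-TZVP: the same order at ωB97M-V/def2-TZVP in 129, the other order in none, too close to call in 4; the class's count takes in this pair too. Should a further pair of this class come up, what the gap is at M06-2X/def2-TZVP serves as the estimate at ωB97M-V/def2-TZVP, and eight of ten stay within 0.4 kcal/mol of that; a barrier's own median move, 0.2 kcal/mol, does not exceed a gap's 0.2 kcal/mol; these numbers are on the change of level alone, not on how true either level is. This pair's gap moves by 0.0 kcal/mol, within the allowance of 0.4 kcal/mol; the cyanomethyl member has the lower barrier at M06-2X/def2-TZVP and at ωB97M-V/def2-TZVP alike: the order holds.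

How often such an estimate holds was counted on some computed cases of the class; for further cases it may hold less often.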